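Reacting atoms and what sits on them, straight from the drawing: `CC[C:4]#[N+:3][O-:1].N#C/[CH:2]=[CH:5]/Cl>>CC[C:4]1=[N:3][O:1][C@@H:2](C#N)[C@@H:5]1Cl`. The step drawn here, read from left to right, is a 1,3-dipolar cycloaddition of a nitrile oxide to an alkene. Nitrile oxide partner: a three-atom chain, C4, N3, O1. C4 carries an ethyl group and is triple-bonded to N3; N3 has a formal positive charge, and O1 a formal negative one. Alkene partner: a double bond between C2 and C5, each carbon with one hydrogen and one substituent, a cyano group on C2 and a chlorine on C5, drawn trans across the double bond. Two bonds form: C4-C5 joins the nitrile oxide carbon to the chlorine-bearing carbon, and O1-C2 joins the oxygen to the cyano-bearing carbon. C5-C2 drops to a single bond. C4-N3 is drawn triple on the left and double on the right. The product has a five-membered ring, running C4, N3, O1, C2, C5, and carries no formal charges. C2 and C5 are stereocentres in it, both drawn with a defined configuration. One level serves throughout, B3LYP-D3(BJ)/def2-SVP, and the energies are electronic; the structures are the gas-phase ones throughout, and a solvent model is laid on them in single-point calculations; barriers are heights above the separated molecules. This step's barrier stands at 8.7 kcal/mol in the gas phase and at 10.2 kcal/mol in a conductor-like polarizable continuum model of acetonitrile, and the shift is +1.5 kcal/mol. Taking the 1,540 counted steps of the class together, a median shift of +1.6 kcal/mol is found, and a span of +0.8 kcal/mol to +3.0 kcal/mol for eight of ten; this step belongs to those counted and lies within that span. When a further step of the class is taken up, add 1.6 kcal/mol to its barrier in the gas phase to estimate the one in the conductor-like model of acetonitrile, the margin being 1.4 kcal/mol (so far does the span reach from its median); no error of a continuum model is in that margin, only the spread of the shift; more than half of the median shift is margin here (1.4 kcal/mol of 1.6 kcal/mol): the direction carries to a further step, the size much less so. Carried out on this step, the rule gives 8.7 kcal/mol plus 1.6 kcal/mol, that is 10.3 kcal/mol; computed in the conductor-like model of acetonitrile, the barrier is 10.2 kcal/mol, and that leaves 0.1 kcal/mol, inside the margin; had nothing been added, 1.5 kcal/mol would lie between the two.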